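We begin with the ring of six reacting atoms at the saddle point of `[CH3:8][NH:2][NH2:7].[H]/[N:4]=[CH:9]/CC>>[NH:2]=[CH2:8].CC[CH:9]([NH2:4])[NH2:7]`. Let us walk round it on the board: H8, C8, N2, N7, C9, N4, and back to H8. One molecule on the left carries the methyl carbon C8 on N2, and N2 is joined to N7. The other has a double bond between C9 and N4. Reading across the arrow, two bonds form, C9-N7 and N4-H8, and two break, C8-H8 and N2-N7. C9-N4 drops to a single bond, and C8-N2 rises to a double bond.

The calculation locates this saddle point and the minima on both sides at B3LYP-D3(BJ)/def2-SVP in the gas phase. Every other level here is a single point on those geometries. How high is the climb to this ring? How far does that number differ from level to level? For the board, energies are given in electronic energy at B3LYP-D3(BJ)/def2-SVP in the gas phase, unless something else is named, and a barrier is counted from the separated molecules.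

Let us take the shifts ahead of the barriers themselves, starting with the dispersion term. At B3LYP-D3(BJ)/def2-SVP, in electronic energy, the D3(BJ) dispersion term lowers the barrier, counted from the separated molecules, by 7.3 kcal/mol. Next we leave the geometry's own level for another one: in electronic energy in the gas phase, the change from B3LYP-D3(BJ)/def2-SVP to M06-2X/def2-TZVP//B3LYP-D3(BJ)/def2-SVP raises the barrier, counted from the separated molecules, by 3.8 kcal/mol. For the last level on our list, in electronic energy in the gas phase, the change from B3LYP-D3(BJ)/def2-SVP to ωB97M-V/def2-TZVP//B3LYP-D3(BJ)/def2-SVP raises the barrier, counted from the separated molecules, by 4.8 kcal/mol.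

With the shifts in place, we write down the barriers in the same order. We start the column with a barrier in electronic energy above the separated molecules at B3LYP-D3(BJ)/def2-SVP in the gas phase that comes to 56.0 kcal/mol. Beneath it we write a barrier in electronic energy above the separated molecules at B3LYP/def2-SVP//B3LYP-D3(BJ)/def2-SVP in the gas phase that comes to 63.3 kcal/mol. The third entry is a barrier in electronic energy above the separated molecules at M06-2X/def2-TZVP//B3LYP-D3(BJ)/def2-SVP in the gas phase that comes to 59.8 kcal/mol. The column ends with a barrier in electronic energy above the separated molecules at ωB97M-V/def2-TZVP//B3LYP-D3(BJ)/def2-SVP in the gas phase that comes to 60.8 kcal/mol.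

Now the reaction energies, level by level in that order. We open a second column with a reaction energy of -17.6 kcal/mol in electronic energy between the separate, relaxed molecules of the two sides at B3LYP-D3(BJ)/def2-SVP in the gas phase. Beneath it goes a reaction energy of -16.3 kcal/mol in electronic energy between the separate, relaxed molecules of the two sides at B3LYP/def2-SVP//B3LYP-D3(BJ)/def2-SVP in the gas phase. The third entry is a reaction energy of -19.4 kcal/mol in electronic energy between the separate, relaxed molecules of the two sides at M06-2X/def2-TZVP//B3LYP-D3(BJ)/def2-SVP in the gas phase. The last entry is a reaction energy of -19.6 kcal/mol in electronic energy between the separate, relaxed molecules of the two sides at ωB97M-V/def2-TZVP//B3LYP-D3(BJ)/def2-SVP in the gas phase.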